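`[CH2:8]=[N+:4]=[N-:6].CCO[C:5](C)=[CH2:1]`

On C5 of ethyl isopropenyl ether, `[CH2:1]=[C:5](C)OCC`, stand an ethoxy group, bound through its oxygen, and a methyl group. C5 is joined by a double bond to C1, a methylene end that carries two hydrogens and no other group. In the labelled form, `CCO[C:5](C)=[CH2:1]`, the ethyl group lies outside the reacting atoms, with the ether oxygen directly next to C5. The other molecule is diazomethane, `C=[N+]=[N-]`, labelled `[CH2:8]=[N+:4]=[N-:6]`. Its carbon, C8, carries two hydrogens and is double-bonded to N4, which has a formal positive charge. N4 is in turn double-bonded to the terminal N6, which has a formal negative charge. The chain C8, N4, N6 has three atoms, and with C1 and C5 the reacting atoms form a ring of five atoms at the transition state. The whole reaction reads `[CH2:8]=[N+:4]=[N-:6].CCO[C:5](C)=[CH2:1]>>CCO[C@:5]1(C)[N:6]=[N:4][CH2:8][CH2:1]1`. Two bonds form: C8-C1 forms between the two methylene ends, and N6-C5 forms between the terminal nitrogen and the carbon that holds the ethoxy and methyl groups. C8-N4 drops to a single bond, and C1-C5 drops to a single bond. N4 and N6 are drawn with a double bond on both sides of the reaction. The product, `CCO[C@@]1(C)CCN=N1`, labelled `CCO[C@:5]1(C)[N:6]=[N:4][CH2:8][CH2:1]1`, is a ring of five atoms that runs C5, N6, N4, C8, C1 and back to C5. As drawn, it has no formal charges. Both substituents end up on C5, which now bears four different groups: ethoxy, methyl, ring nitrogen N6 and ring carbon C1. C5 is drawn with one configuration. C1 and C8 are neighbouring ring methylene groups, each with its two hydrogens.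

A card of this reaction's class is counted over 55 reactions that we have computed ourselves, each with a path that joins its two ends; each is, as drawn, a 1,3-dipolar cycloaddition of a diazo compound to an alkene; all of them are computed here along the path that bonds the substituted carbon of the alkene to the nitrogen end of the dipole, pair a diazo compound with a 1,1-disubstituted alkene, and vary in the group on the diazo carbon and in the second group on the carbon that bears a methyl group. Energies are electronic energies at ωB97M-V/def2-TZVP//B3LYP-D3(BJ)/def2-SVP in the gas phase; a barrier counts from the separated molecules. Eight of ten barriers of the card lie between 11.4 kcal/mol and 22.4 kcal/mol; the median is 16.9 kcal/mol. As an estimate for a member left out, the median of the others has a mean absolute error of 3.8 kcal/mol; for 31% of the members it lies within two kcal/mol. For this reaction the estimate, the median of the other members, is 16.7 kcal/mol. Computed for this reaction itself, the barrier is 23.5 kcal/mol. Among the card's barriers this one lies over the upper end of the span that holds eight of ten. The estimate missed by 6.8 kcal/mol, too low; that is larger than the card's mean error of 3.8 kcal/mol. At the saddle point, C8-C1: between 2.11 Å and 2.24 Å in eight of ten of the card's reactions, 2.19 Å by the card's estimate, 2.21 Å in the calculation; N6-C5: between 2.21 Å and 2.47 Å in eight of ten of the card's reactions, 2.32 Å by the card's estimate, 2.42 Å in the calculation. The saddle point is early, judged by how far the bond changes have come.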